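`CCC(=O)[C:2](/[CH:4]=[CH:1]\[CH:8]=[CH2:5])=[CH2:6]`

The bonds that change in this step are C5-C6, C2-C6, C4-C2, C1-C4, C8-C1 and C5-C8, and their labels stand on the reaction as drawn: `CCC(=O)[C:2](/[CH:4]=[CH:1]\[CH:8]=[CH2:5])=[CH2:6]>>CCC(=O)[C:2]1=[CH:4][CH:1]=[CH:8][CH2:5][CH2:6]1`. The step drawn here, read from left to right, is a 6 pi electrocyclic ring closure. The reactant is an open-chain ketone. Its six labelled carbons run in the order C6, C2, C4, C1, C8, C5 and hold three carbon-carbon double bonds, C2-C6, C1-C4 and C5-C8, joined by the two single bonds C4-C2 and C8-C1, so the three double bonds make up one conjugated triene. The central double bond, C1-C4, is drawn cis, with C2 and C8 on the same side of it. C5 and C6 are the two ends of the triene, each a methylene carbon. The new bond joins these two ends: C5-C6 forms. No bond of the reactant breaks, and the other five bonds change their order. Read along the chain, C2-C6 drops to a single bond, C4-C2 rises to a double bond, C1-C4 drops to a single bond, C8-C1 rises to a double bond, and C5-C8 drops to a single bond. The product is a cyclohexadiene: a six-membered carbon ring of C2, C4, C1, C8, C5 and C6, with its two double bonds, C4-C2 and C8-C1, in conjugation and with C5 and C6 as two adjacent ring methylene carbons. The one substituent on the reacting atoms is a propanoyl group on C2: a carbonyl carbon bound to C2 and carrying the oxygen and an ethyl group. C4, C1 and C8 each bear one hydrogen, and C5 and C6 bear two each. The propanoyl group thus stands next to C6, one of the two ring-closing carbons, while the neighbour of C5 is C8 with its single hydrogen. In the reactant the carbonyl group is attached to a carbon of the C2-C6 double bond, and in the product to a carbon of the C4-C2 double bond. The carbonyl and the ethyl group stay as drawn on both sides. Energies are electronic, at B3LYP-D3(BJ)/def2-SVP in the gas phase, counted from the minimum at the reactant end of the path; how far a bond has come means the share made of its change in Wiberg bond order between the path's two ends. 17.1 kcal/mol is the barrier, -27.8 kcal/mol the reaction energy. The saddle point in numbers: C5-C6 2.28 Å (bond order 0.41). The forming bond has come 40% of its way at the saddle point; the 174 steps of its class computed alike show a median of 40%, eight of ten between 37% and 41%: this step lies at that median. These steps split at their median reaction energy, -22.7 kcal/mol: the more downhill half has its saddle points at a median of 41%, the other half at 39%: 2 points apart, the more downhill half the further along, but step by step the tie is weak (a correlation of -0.45 between reaction energy and progress; short of -0.50): in this class the two halves do not part clearly; this step is of the more downhill half. Beside two other classes computed alike, from the most downhill on, each with its median reaction energy and the median of how far the bonds have come at its saddle points: a 1,3-dipolar cycloaddition of an azomethine imine to an alkyne, 57 steps: -58.7 kcal/mol, 24%; this step's class, 174 steps: -22.7 kcal/mol, 40%; a Diels-Alder reaction of an azine with an alkene, 210 steps: -7.0 kcal/mol, 42%. A next step of this step's class has 3 points to allow for around the class's median: eight of ten or more of its steps keep within that. At the more reliable ωB97M-V/def2-TZVP the median reaction energy for the Diels-Alder reaction of an azine with an alkene would be about -13 kcal/mol in place of -7.0 kcal/mol.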